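Notes to self on this step, starting from the drawing: `c1csc([C:9]#[N+:6][O-:1])c1.CC[CH:2]=[S:5]>>CC[C@H:2]1[O:1][N:6]=[C:9](c2cccs2)[S:5]1`. Partner A is `[O-:1][N+:6]#[C:9]c1cccs1`, which bears O1, N6 and C9, and partner B is `CC[CH:2]=[S:5]`, which bears C2 and S5. C9 carries the thiophene ring, attached through the ring carbon next to the ring sulfur, and sits in a triple bond to N6. N6 bears the formal positive charge and is bonded to O1, which bears the formal negative charge. On the other partner, C2 carries an ethyl group and one hydrogen and is double-bonded to S5.

As drawn, from left to right, this step is a 1,3-dipolar cycloaddition of a nitrile oxide to a thiocarbonyl group.

Two bonds form: C9-S5 and O1-C2. The product as drawn holds a five-membered ring with one oxygen, one nitrogen, one sulfur and two carbons. S5-C2 drops to a single bond, and C9-N6 is drawn as a double bond in the product. Open points: does the path run in one stage or in more? How long are the forming bonds at the saddle point? Which partner gives electrons? How high is the climb, and where does the step end?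

Along the path the bonds change in one stage. The saddle point has a single imaginary frequency of 287i cm-1, and the reacting atoms there form a ring of five atoms. Its geometry has C9-S5 at 2.47 Å and O1-C2 at 2.30 Å at the transition state. The finished ring has a C9-S5 distance of 1.78 Å at the product end of the path and an O1-C2 distance of 1.43 Å.

Charges are IAO charges and bond orders are Wiberg bond orders in the IAO basis, at B3LYP-D3(BJ)/def2-SVP. How far has each forming bond come? C9-S5 has made 25% of its change in bond order at the transition state, and O1-C2 has made 24% of its change in bond order. At the transition state, C9-S5 and O1-C2 are about equally far along, and the transition state is early. And the bonds already present in the partners? The saddle point has a C9-N6 bond order of 2.09 at the transition state, an S5-C2 bond order of 1.64 and an O1-N6 bond order of 1.39.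

Now the electrons. Partner A has given up 0.03 e of charge at the transition state, and partner B has taken up 0.03 e of charge at the transition state. Turning to the frontier orbitals, the gap from the HOMO of partner A to the LUMO of partner B at B3LYP-D3(BJ)/def2-SVP, 4.2 eV, and the gap from the HOMO of partner B to the LUMO of partner A at B3LYP-D3(BJ)/def2-SVP, 4.3 eV, are about the same.

Now the height of the climb. Unless something else is named, an energy here is an electronic energy at ωB97M-V/def2-TZVP on geometries from B3LYP-D3(BJ)/def2-SVP in the gas phase and a barrier is counted from the complex of the two partners. The calculation gives a barrier of 7.9 kcal/mol above the complex of the two partners, in electronic energy at ωB97M-V/def2-TZVP//B3LYP-D3(BJ)/def2-SVP in the gas phase. The step ends with a reaction energy of -45.5 kcal/mol between the minima at the two ends of the path, in electronic energy at ωB97M-V/def2-TZVP//B3LYP-D3(BJ)/def2-SVP in the gas phase.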